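`c1ccc(-[n:3]2[n:4][n:6][c:1](-c3ccoc3)[n:5]2)cc1`

Take C1-N6, N3-N4, C1-N5 and N4-N6: these are the bonds to watch in `c1ccc(-[n:3]2[n:4][n:6][c:1](-c3ccoc3)[n:5]2)cc1>>c1ccc([N-:3][N+:5]#[C:1]c2ccoc2)cc1.[N:4]#[N:6]`. As drawn, from left to right, this step is a loss of dinitrogen from a 2,5-disubstituted tetrazole to a nitrile imine.

What do you have on the left? One molecule, `c1ccc(-[n:3]2[n:4][n:6][c:1](-c3ccoc3)[n:5]2)cc1`, with a five-membered ring of four nitrogens and one carbon. Walk round that ring and you meet C1, N5, N3, N4 and N6, and from N6 you are back at C1. What sits on the ring? N3 carries a phenyl group. C1 carries a furan ring, joined through a furan carbon that is not next to the furan oxygen. N4, N5 and N6 carry no substituent.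

Now, what has to be broken? C1-N6 breaks, and N3-N4 breaks. Those two cuts take N4 and N6 out of the ring as a pair. And what has to be made? Does any pair of atoms become newly bonded? No: C1-N5 and N4-N6 are bonds of the ring already, and in the products each is drawn as a triple bond.

What do you have on the right, then? Two molecules. One is `[N:4]#[N:6]`, the dinitrogen built from N4 and N6. The other is `[C:1](#[N+:5][N-:3]c1ccccc1)c1ccoc1`, an open chain that runs from N3 through N5 to C1: N3 bears the phenyl group and a formal negative charge, N5 bears a formal positive charge, and C1 bears the furan ring. The phenyl group and the furan ring are drawn alike on both sides.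

Both barriers are electronic energies in the gas phase, counted from the reactant at its lowest located minimum, on geometries from B3LYP-D3(BJ)/def2-SVP. This step's barrier is 39.0 kcal/mol at B3LYP-D3(BJ)/def2-SVP and 35.5 kcal/mol at B3LYP-D3(BJ)/def2-TZVP: it moves by -3.5 kcal/mol. Of its class 171 steps are computed alike: for them that move has a median of -3.5 kcal/mol, and eight of ten lie between -3.8 kcal/mol and -3.1 kcal/mol: this step lies inside that span. For a next step of this class computed alike: add the class's median to the barrier at B3LYP-D3(BJ)/def2-SVP and allow for 0.4 kcal/mol: in eight of ten or more of these steps the sum lay that near the barrier at B3LYP-D3(BJ)/def2-TZVP. For this step too the sum came within the allowance: 35.5 kcal/mol, 0.0 kcal/mol from its barrier at B3LYP-D3(BJ)/def2-TZVP; taken as it is, the barrier at B3LYP-D3(BJ)/def2-SVP misses that at B3LYP-D3(BJ)/def2-TZVP by 3.5 kcal/mol; this step is one of the 171 steps counted.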